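How high is the barrier of the reaction below, and how long are the two breaking bonds at its transition state?

The forecaster could see the drawn reaction and the bonds that change; it could see no number of the calculation. The reaction is `CCC[N@@H+:8]([C@@H]1CCc2n[nH]cc2C1)[C@:1](Oc1ccccc1)(OC(C)(C)C)[O-:6].c1c[c:7](=[O:2])[nH:5]cc1>>[OH:6][C@@:1](OC(C)(C)C)([N:8](CCC)[C@@H]1CCc2c(C1)c[nH]n2)Oc1ccccc1.[OH:2][c:7]1[n:5]cccc1`. As drawn, the step is a proton relay through 2-pyridone that turns a zwitterionic tetrahedral adduct into the neutral form.

The structures can be read directly. In the substrate, C1 bears O6, N8, a phenoxy group and a tert-butoxy group. N8 carries H8 and a formal positive charge, and O6 carries a formal negative charge. The pyridone is a six-membered ring, with H5 on the ring nitrogen N5 and O2 on C7. In the products, the former H5 sits on O6 and the former H8 sits on O2, and both formal charges are gone. The bonds O6-H5 and H8-O2 form; N8-H8 and N5-H5 break.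

The forecaster reasoned that adjacent charges on N8 and O6 would be very costly in the gas phase. It assumed that the pyridone would be the only partner stabilising them. It reasoned that the two oxygen groups on C1 would make O6 somewhat less basic, but that O6 should remain a strong base. The forecaster argued that neutralising the charges would be a strong driving force, and that this should keep the barrier down.

The forecaster pictured O6 pulling on H5 first, since neutralisation at O6 was the driving force. It reasoned that O2 would turn basic only as the pyridone gave up H5. The forecaster expected H5 to sit about as close to O6 as to N5 at the transition state. It expected N8-H8 to stretch less than N5-H5. The forecaster reasoned that the acidic hydrogen H8 would be lengthened in the reactant by its contact with O2.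

Now to the calculation. Both energies and geometries are those of OrbMol v2, which is a neural network potential. Barriers start from the path's first minimum, in gas-phase electronic energy; at the start of the path the molecules lie together as a single complex.

The computation shows a 6.9 kcal/mol barrier. The blind forecast of 3.0 kcal/mol for the barrier came out 3.9 kcal/mol too low. Next comes a reaction energy of 1.8 kcal/mol from the first minimum to the last, with the products still together as one complex. At this level the step is slightly uphill between those minima, so the guess of a strong driving force did not hold. The start is one located arrangement of the partners, in one conformer, which need not be the lowest.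

The two bonds that form are the next question. The transition state has O6-H5 measuring 1.04 Å in the transition structure beside H8-O2 measuring 1.32 Å at the saddle point. The product side has an O6-H5 length of 0.99 Å at the path's end and H8-O2 measuring 1.00 Å at the path's end.

The bond orders are Wiberg values, computed with GFN2-xTB. The forming bonds show a bond order of 0.67 for O6-H5 at the transition state and a bond order of 0.34 for H8-O2. The breaking bonds show a bond order of 0.54 for N8-H8 and a bond order of 0.18 for N5-H5. Beyond the bonds to hydrogen, the computed structure shows a bond order of 1.07 for C1-O6 and a bond order of 1.31 for O2-C7.

Now the lengths of the breaking bonds, beginning with the ammonium side. The reactant side has N8-H8 measuring 1.04 Å at the reactant end of the path. The optimised saddle point has N8-H8 of length 1.20 Å at the saddle point. The guess of 1.12 Å for N8-H8 lay 0.08 Å too short.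

The pyridone side remains. Its reactant geometry has an N5-H5 distance of 1.05 Å in the path's first minimum. The saddle point shows N5-H5 at 1.55 Å at the saddle point. The forecast of 1.30 Å for N5-H5 came out 0.25 Å too short. At the transition state H5 sits closer to O6 than to N5, whereas the forecaster had expected about equal distances. The potential stands in for ωB97M-V with def2-TZVPD. The energy of the saddle point was lowered by three tenths of a kcal/mol, a shift fitted to DFT on steps of this kind. The electronic energies hold no zero-point energy, while a hydrogen moves in this step.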